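`C/[CH:9]=[CH:2]/[CH:8]=[CH:5]/Cl.Fc1ccccc1C[CH:7]=[O:3]`

The ring of six reacting atoms at the saddle point, in which the bonds change, is made up of C9, C2, C8 and C5 from one molecule and of C7 and O3 from the other, in the reaction `C/[CH:9]=[CH:2]/[CH:8]=[CH:5]/Cl.Fc1ccccc1C[CH:7]=[O:3]>>C[C@@H:9]1[CH:2]=[CH:8][C@H:5](Cl)[C@H:7](Cc2ccccc2F)[O:3]1`. As drawn, from left to right, this step is a hetero-Diels-Alder reaction of a diene with a heterodienophile.

The diene `C/[CH:9]=[CH:2]/[CH:8]=[CH:5]/Cl` carries a methyl group on C9 and a chlorine on C5. The aldehyde `[O:3]=[CH:7]Cc1ccccc1F` has its carbonyl group between C7 and O3, and C7 also bears the fluorobenzyl group. Two bonds form: C5-C7 and C9-O3. C8-C2 rises to a double bond. C5-C8 drops to a single bond, C2-C9 drops to a single bond, and C7-O3 drops to a single bond. The outcome as drawn is `C[C@@H]1C=C[C@H](Cl)[C@H](Cc2ccccc2F)O1`. The transition state is endo.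

The saddle point and the minima on both sides were optimised at B3LYP-D3(BJ)/def2-SVP, and each other level in this discussion is a single point on those geometries. How high does the barrier stand at the level of the geometry? What do the single points give for this saddle point? And what reaction energy goes with each level?

Throughout, energies are given in electronic energy at B3LYP-D3(BJ)/def2-SVP in the gas phase and a barrier is counted from the separated molecules, unless something else is named. The optimised structures come out with a 15.6 kcal/mol barrier in electronic energy above the separated molecules at B3LYP-D3(BJ)/def2-SVP in the gas phase. The first single point gives a 27.7 kcal/mol barrier in electronic energy above the separated molecules at B3LYP/def2-SVP//B3LYP-D3(BJ)/def2-SVP in the gas phase. The second brings a 14.2 kcal/mol barrier in electronic energy above the separated molecules at PBE0-D3(BJ)/def2-SVP//B3LYP-D3(BJ)/def2-SVP in the gas phase. The third comes to a 24.4 kcal/mol barrier in electronic energy above the separated molecules at ωB97X-D/def2-TZVP//B3LYP-D3(BJ)/def2-SVP in the gas phase.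

Now the reaction energies, with the levels in the same order. The optimisation's own level returns a -29.8 kcal/mol reaction energy in electronic energy between the separate, relaxed molecules of the two sides at B3LYP-D3(BJ)/def2-SVP in the gas phase. The first single point gives a -20.1 kcal/mol reaction energy in electronic energy between the separate, relaxed molecules of the two sides at B3LYP/def2-SVP//B3LYP-D3(BJ)/def2-SVP in the gas phase. The second brings a -37.1 kcal/mol reaction energy in electronic energy between the separate, relaxed molecules of the two sides at PBE0-D3(BJ)/def2-SVP//B3LYP-D3(BJ)/def2-SVP in the gas phase. The third comes to a -27.8 kcal/mol reaction energy in electronic energy between the separate, relaxed molecules of the two sides at ωB97X-D/def2-TZVP//B3LYP-D3(BJ)/def2-SVP in the gas phase.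

How far does each single point stand from the barrier of the geometry's own level? For the first single point, set against B3LYP-D3(BJ)/def2-SVP, B3LYP/def2-SVP//B3LYP-D3(BJ)/def2-SVP raises the barrier, counted from the separated molecules, by 12.1 kcal/mol; both barriers are in electronic energy in the gas phase. For the second, set against B3LYP-D3(BJ)/def2-SVP, PBE0-D3(BJ)/def2-SVP//B3LYP-D3(BJ)/def2-SVP lowers the barrier, counted from the separated molecules, by 1.4 kcal/mol; both barriers are in electronic energy in the gas phase. And for the third, set against B3LYP-D3(BJ)/def2-SVP, ωB97X-D/def2-TZVP//B3LYP-D3(BJ)/def2-SVP raises the barrier, counted from the separated molecules, by 8.8 kcal/mol; both barriers are in electronic energy in the gas phase.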